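`CCC[C@@:7]1(CC)[CH2:4][C:5](=O)[O:1]1`

On the drawn ring, C7 carries a propyl group and an ethyl group, and its neighbour C4 is an unsubstituted methylene: `CCC[C@@:7]1(CC)[CH2:4][C:5](=O)[O:1]1>>CCC[C:7](CC)=[CH2:4].O=[C:5]=[O:1]`. The step drawn here, read from left to right, is a loss of carbon dioxide from a beta-lactone ([2+2] cycloreversion to an alkene). The ring of the reactant has four members: C7 is bonded to C4, C4 to the carbonyl carbon C5, C5 to the ring oxygen O1, and O1 back to C7. C5 also carries a second oxygen outside the ring, as its carbonyl oxygen. C7 is a stereocentre as drawn, with propyl, ethyl, C4 and O1 as its four different groups. Two bonds break: C4-C5 and C7-O1. C4-C7 rises to a double bond, and the product alkene has its methylene end at C4 and its two alkyl groups on C7. O1-C5 rises to a double bond, and C5 leaves as the central carbon of carbon dioxide, between O1 and the carbonyl oxygen. The alkene has no stereocentre. Each barrier stands above the reactant at its lowest located minimum; no structure was relaxed in a solvent model: each such model acts on the gas-phase geometries as they are; every barrier here is an electronic energy at B3LYP-D3(BJ)/def2-SVP. In the gas phase this step's barrier is 32.6 kcal/mol; in a conductor-like polarizable continuum model of toluene it is 30.5 kcal/mol; the shift with the change of medium is -2.1 kcal/mol. Taking the 172 counted steps of the class together, the same change of medium shifts the barrier by -2.1 kcal/mol in the median, and by -3.5 kcal/mol to -0.3 kcal/mol in eight of ten; this step is one of the counted; it lies within that span. If a further step of this class is in question, take 2.1 kcal/mol off its barrier in the gas phase to estimate the one in the conductor-like model of toluene; the margin on that is 1.8 kcal/mol (so far does the span reach from its median); what the margin covers is the shift's spread among the counted steps, not a model's error; at 1.8 kcal/mol the margin is over half of the median's 2.1 kcal/mol: the rule says which way the barrier shifts rather than how far. For the step at hand, 32.6 kcal/mol less 2.1 kcal/mol gives 30.5 kcal/mol, the very value computed in the conductor-like model of toluene, to the tenth; with nothing taken off the gap would be 2.1 kcal/mol.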